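Reading the groups at the reacting atoms straight off the drawing: `CC(=O)c1cccc([C:8]#[N+:2][S-:6])c1.[CH2:5]=[CH2:1]>>CC(=O)c1cccc([C:8]2=[N:2][S:6][CH2:1][CH2:5]2)c1`. The step drawn here, read from left to right, is a 1,3-dipolar cycloaddition of a nitrile sulfide to an alkene.

The left-hand molecule is `CC(=O)c1cccc([C:8]#[N+:2][S-:6])c1`. A benzene ring carries an acetyl group and, with one ring carbon between them, a chain of three atoms: C8, N2 and S6. C8 is the ring-bound end of that chain. Its one substituent is the aryl ring, and it holds no hydrogen. N2 stands in the middle, joined to C8 by a triple bond and to S6 by a single bond, and it bears the formal plus charge. S6 is the outer end, bonded to N2 alone, and it bears the formal minus charge. The acetyl group sits on the ring, away from the chain, and is drawn the same on both sides of the arrow. The partner, `[CH2:5]=[CH2:1]`, is ethene: C5 and C1 are two methylene ends joined by a double bond, each with two hydrogens and no other substituent.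

Now the bond changes as drawn. C8-C5 forms, joining the carbon end of the chain to one alkene carbon. S6-C1 forms, joining the sulfur end to the other alkene carbon. In the same step C5-C1 drops to a single bond and C8-N2 drops to a double bond.

The product, `CC(=O)c1cccc([C:8]2=[N:2][S:6][CH2:1][CH2:5]2)c1`, holds a new five-membered ring made of three carbons, one nitrogen and one sulfur. C8 now bears the aryl ring, C5 and a double bond to N2, and both formal charges are gone.

The geometries come from B3LYP-D3(BJ)/def2-SVP; the barriers, electronic energies in the gas phase, count from the separated molecules. The barrier of this step: 8.7 kcal/mol at M06-2X/def2-TZVP; 7.7 kcal/mol at ωB97M-V/def2-TZVP; the move, -1.0 kcal/mol. That move has a median of -1.4 kcal/mol in its class (453 steps computed alike) and runs from -2.0 kcal/mol to -0.9 kcal/mol in eight of ten: this step lies inside that span. Add the class's median to a barrier at M06-2X/def2-TZVP: in eight of ten or more of these steps the sum lay within 0.6 kcal/mol of the barrier at ωB97M-V/def2-TZVP; on a next step of the class allow for as much. On this step itself 8.7 kcal/mol with the median added gives 7.3 kcal/mol, 0.4 kcal/mol from the 7.7 kcal/mol at ωB97M-V/def2-TZVP: within that allowance.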